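Groups at the reacting atoms, read from the drawing of `C=C[C:8](C)=[C:6]=O.C1C[CH:3]=[CH:2]O1>>C=C[C@:8]1(C)[C:6](=O)[C@H:3]2CCO[C@@H:2]12`: C8 carries a vinyl group and a methyl group, C6 carries its oxygen and nothing else, C2 carries the ring oxygen and one hydrogen, and C3 carries a ring methylene and one hydrogen.

As drawn, from left to right, this step is a [2+2] cycloaddition of a ketene with an alkene to a cyclobutanone.

The ketene is a chain of cumulated double bonds, with C8 double-bonded to C6 and C6 double-bonded to oxygen. Its vinyl group hangs on C8, which places another carbon-carbon double bond one single bond away from C8. The partner is a five-membered ring made of one oxygen, C2, C3 and two methylene groups, and its one double bond runs between C2 and C3. The ring oxygen is bonded to C2 and a methylene group to C3, so the two ends of that double bond differ. Neither C2 nor C3 bears a group outside the ring.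

The pairing as drawn joins C8 to C2, the alkene carbon that bears oxygen, and C6 to C3. Two bonds form: C8-C2 and C6-C3. C8-C6 drops to a single bond, and C3-C2 drops to a single bond. The carbon-oxygen double bond at C6 and the vinyl double bond are there on both sides of the arrow.

New in the product is a four-membered ring of C8, C6, C3 and C2, fused to the five-membered ring along C3-C2. C6 is its ketone carbon, C8 has four carbon neighbours, and C8, C3 and C2 are drawn as stereocentres.

The geometries come from B3LYP-D3(BJ)/def2-SVP; the barriers, electronic energies in the gas phase, count from the separated molecules.

At B3LYP-D3(BJ)/def2-SVP this step's barrier is 4.9 kcal/mol, at ωB97M-V/def2-TZVP 10.4 kcal/mol: a move by +5.5 kcal/mol.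

The class's own record, 86 steps computed alike: a median move of +5.5 kcal/mol, eight of ten from +4.8 kcal/mol to +6.7 kcal/mol: this step lies inside that span.

A next step of this class computed alike: its barrier at B3LYP-D3(BJ)/def2-SVP plus the class's median, give or take 1.2 kcal/mol, is what to expect at ωB97M-V/def2-TZVP: it held in eight of ten or more of these steps.

For this step the sum is 10.4 kcal/mol and the barrier at ωB97M-V/def2-TZVP 10.4 kcal/mol: 0.0 kcal/mol apart, within the allowance.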